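Student: How high is the barrier for moving the aminomethyl carbon in `N=C=CC(O)CN` over to the cumulated carbon, and what does the saddle point look like?

Tutor: Let me begin with a forecaster who saw only the structures. The forecaster thought of an alkyl shift with the migrating carbon bound to two centres at once. It reasoned that such a shift should be costly for want of good overlap. The forecaster argued that the amino group on the migrating carbon could support positive charge there while the old bond loosens. It reasoned further that the product should be stabilised against the reactant, and that this would trim the barrier. The forecaster concluded that the barrier should stay below that of a plain hydrocarbon alkyl shift. For the geometry, the forecaster pictured two long partial bonds, and it thought that the forming one would be the longer of the two. The forecaster judged that the transition state would be central.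

Now the structures themselves, with labels: `N=[C:2]=[CH:9][CH:6](O)[CH2:7]N>>[H]/N=[C:2](/[CH:9]=[CH:6]\O)[CH2:7]N`. In the reactant C7 is a methylene carbon that bears the amino group and is bonded to C6, the carbon with the hydroxyl group. C9 stands between C6 and C2, and C2 is doubly bonded both to C9 and to nitrogen. In the product, `[H]/N=[C:2](/[CH:9]=[CH:6]\O)[CH2:7]N`, C7 is attached to C2. C7-C6 breaks and C7-C2 forms. C2-C9 drops to a single bond, and C6-C9 rises to a double bond. The four atoms C7, C6, C9 and C2 form the ring of the transition state.

What does the calculation give for that ring? The saddle point shows lengths of 2.42 Å for C7-C6 and 2.28 Å for C7-C2 at the transition state. The forecaster's guess that the forming bond would be the longer of the two does not hold. Distances alone say nothing on bonding, and a word on the measures is needed: the bond orders are of Wiberg's kind, in the IAO basis and the charges are IAO charges, at B3LYP-D3(BJ)/def2-SVP on the data set's geometries. The migrating carbon is tied to its two neighbours by a bond order of 0.29 for C7-C6 at the transition state and a bond order of 0.36 for C7-C2. The two bonds of the carbon backbone show a bond order of 1.48 for C2-C9 and a bond order of 1.29 for C6-C9. On how far each changing bond has come: C7-C6 has made 70% of its change in bond order, and C7-C2 has made 37% of its change in bond order. For the pair, on average the two forming and breaking bonds stand at 53% of their change in bond order. The question of charge on the migrating carbon is answered by a charge of -0.25 e on C7, beside a charge of 0.16 e on C2 and a charge of 0.13 e on C6.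

Now to your question about the height. A convention comes with it: barriers are counted from the reactant as the data set optimised it on its own; unless something else is named they are given in electronic energy, in the gas phase, at B3LYP-D3/TZVP. Bond orders and charges are ours, at B3LYP-D3(BJ)/def2-SVP on the geometries of the RGD1 data set; the energies are that set's own, at B3LYP-D3/TZVP; the set assigned the saddle point to this reaction with a trained classifier, and it reports no path followed from it at a DFT level. The data set lists this step in the opposite direction: the side told here as the reactant is the one that it lists as the product, and the barrier told here is counted from the data set's own energies of the saddle point and of that side. For the shift of C7 the calculation gives a barrier in electronic energy at B3LYP-D3/TZVP in the gas phase (above the reactant as the data set optimised it on its own) that comes to 67.4 kcal/mol. Between the two sides it gives a -11.2 kcal/mol reaction energy in electronic energy at B3LYP-D3/TZVP in the gas phase (between the molecules of the two sides, each as the data set optimised it on its own). For the way back it gives a reverse barrier of 78.6 kcal/mol in electronic energy at B3LYP-D3/TZVP in the gas phase (above the product as the data set optimised it on its own).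

That leaves the verdicts, item by item. On the barrier: the blind forecast of 38.0 kcal/mol for the barrier in electronic energy at B3LYP-D3/TZVP in the gas phase (above the reactant as the data set optimised it on its own) came out 29.4 kcal/mol too low. On the breaking bond: the blind forecast of 2.10 Å for C7-C6 at the transition state came out 0.32 Å too short. On the forming bond: the forecast of 2.25 Å for C7-C2 came out 0.03 Å too short, which counts as a hit. On the position of the saddle point: the blind forecast that the transition state would be central holds: this is a central transition state.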